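A bond has to be made and a bond has to be broken in `C=[C:6](C)[C@H:2](O)[C:4](C)=[O:7]>>C=[C:6](C)[O:7]/[C:4](C)=[CH:2]/O`. C6-O7 forms. C2-C6 breaks. What is called its class here: steps of two public data sets, computed anew, whose bonds form, break and change in order between the same elements and in the same pattern as this one's. The reactant is an open-chain ketone with a hydroxyl group on the carbon next to the carbonyl carbon. Its carbonyl group consists of C4 double-bonded to O7, and C4 also carries a methyl group. C4 is joined to C2, a stereocentre that bears one hydrogen and the hydroxyl group. The remaining bond of C2 goes to C6, the substituted alkene carbon of an isopropenyl group. C6 carries a methyl group and is double-bonded to a terminal methylene group. The two double bonds of the reactant, one carbon-oxygen and one carbon-carbon, are thus linked through C2. In the step, the isopropenyl group parts from C2 and becomes attached through C6 to O7, which in the reactant is bonded to C4 alone. C2, C4, O7 and C6 are the reacting atoms, and at the saddle point they form a ring of four atoms. C2-C4 rises to a double bond, and C4-O7 drops to a single bond. In the product, O7 is an ether oxygen that links C4 to C6, and a new alkene joins C2 and C4. C4 now bears the methyl group and O7 on that double bond, while C2 bears the hydrogen and the hydroxyl group and is no longer a stereocentre. Both barriers are electronic energies in the gas phase, counted from the minimum at the reactant end of the path, on geometries from B3LYP-D3(BJ)/def2-SVP. From M06-2X/def2-TZVP to ωB97M-V/def2-TZVP this step's barrier goes from 92.5 kcal/mol to 90.5 kcal/mol: by -2.0 kcal/mol. The 241 steps of its class computed alike show -0.4 kcal/mol in the median for that change, eight of ten between -1.3 kcal/mol and +0.7 kcal/mol: this step lies under the lower end of that span. A small median move, -0.4 kcal/mol: what counts on a next step of this class computed alike is the allowance, 1.1 kcal/mol around the barrier at M06-2X/def2-TZVP with the median added: it held in eight of ten or more of these steps. For this step the sum did not come within the allowance: 92.1 kcal/mol, 1.6 kcal/mol from its barrier at ωB97M-V/def2-TZVP; taken as it is, the barrier at M06-2X/def2-TZVP misses that at ωB97M-V/def2-TZVP by 2.0 kcal/mol; this step is one of the 241 steps counted.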